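Before any number, what is actually on the page? The step as drawn is `CC(C)/[C:1](=[N:3]\C)[N-:5][N+:2]#[C:9]c1ccccc1>>CC(C)[c:1]1[n:3](C)[c:9](-c2ccccc2)[n:2][n:5]1`. C1 carries an isopropyl group, is double-bonded to N3 and is bonded to N5. N3 carries a methyl group. N5 bears the formal negative charge and N2 the formal positive charge, and N2 is triple-bonded to C9, which carries a phenyl group. So the atom with the methyl group and the atom with the phenyl group are the two that have to meet, and C9-N3 is the bond that forms. The product holds a five-membered ring of three nitrogens and two carbons. The step drawn here, read from left to right, is a ring closure of an N-imidoyl nitrile imine to a 4H-1,2,4-triazole.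

What has to be known before anyone quotes "the barrier" of this closure? Which kind of energy is meant, counted from which zero, at which level of theory, in which medium? Unless something else is named, barriers are counted from the reactant at its lowest located minimum and given in electronic energy, in the gas phase, at ωB97M-V/def2-TZVP//B3LYP-D3(BJ)/def2-SVP. The calculation assigns the step a barrier of 3.7 kcal/mol above the reactant at its lowest located minimum, in electronic energy at ωB97M-V/def2-TZVP//B3LYP-D3(BJ)/def2-SVP in the gas phase.

Is there a second zero to check? The path itself begins at a minimum. That end of the path gives a barrier of 3.7 kcal/mol above the minimum at the reactant end of the path, in electronic energy at ωB97M-V/def2-TZVP//B3LYP-D3(BJ)/def2-SVP in the gas phase.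

And how much of the number belongs to the method? The structures can stay as they are while the energy is evaluated anew. Level after level on the same structures (the saddle point and the minima on both sides, from B3LYP-D3(BJ)/def2-SVP), the barrier in electronic energy above the reactant at its lowest located minimum in the gas phase reads 4.5 kcal/mol at B3LYP-D3(BJ)/def2-SVP, 5.0 kcal/mol at B3LYP/6-31G(d), 5.3 kcal/mol at M06-2X/6-311+G(d,p), 4.3 kcal/mol at ωB97X-D/6-311+G(d,p) and 3.7 kcal/mol at ωB97M-V/def2-TZVP.

A sceptic then wants each shift against the level that supplied the geometries, one at a time. With B3LYP-D3(BJ)/def2-SVP as the reference, B3LYP/6-31G(d)//B3LYP-D3(BJ)/def2-SVP moves the barrier, counted from the reactant at its lowest located minimum, by no more than 0.5 kcal/mol, in electronic energy in the gas phase: the two values count as about the same. The next comparison runs the same way: with B3LYP-D3(BJ)/def2-SVP as the reference, M06-2X/6-311+G(d,p)//B3LYP-D3(BJ)/def2-SVP moves the barrier, counted from the reactant at its lowest located minimum, by no more than 0.8 kcal/mol, in electronic energy in the gas phase: the two values count as about the same. The third remains: with B3LYP-D3(BJ)/def2-SVP as the reference, ωB97X-D/6-311+G(d,p)//B3LYP-D3(BJ)/def2-SVP moves the barrier, counted from the reactant at its lowest located minimum, by no more than 0.2 kcal/mol, in electronic energy in the gas phase: the two values count as about the same.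

What about a surrounding continuum? Two solvents, each with two models, can be put to the test. For the first solvent, going from the gas phase to a conductor-like polarizable continuum model of acetonitrile at B3LYP-D3(BJ)/def2-SVP, in electronic energy, moves the barrier, counted from the reactant at its lowest located minimum, by 0.3 kcal/mol: the two values count as about the same. The second model of that solvent comes next: going from the gas phase to the SMD (solvation model based on density) continuum model of acetonitrile at B3LYP-D3(BJ)/def2-SVP, in electronic energy, moves the barrier, counted from the reactant at its lowest located minimum, by 0.5 kcal/mol: the two values count as about the same. Turning to the other solvent, going from the gas phase to a conductor-like polarizable continuum model of toluene at B3LYP-D3(BJ)/def2-SVP, in electronic energy, moves the barrier, counted from the reactant at its lowest located minimum, by 0.2 kcal/mol: the two values count as about the same. Its second model closes the comparison: going from the gas phase to the SMD (solvation model based on density) continuum model of toluene at B3LYP-D3(BJ)/def2-SVP, in electronic energy, moves the barrier, counted from the reactant at its lowest located minimum, by 0.5 kcal/mol: the two values count as about the same.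

Where does the step lead, once the ring is closed? The step shows a reaction energy of -64.1 kcal/mol between the minima at the two ends of the path, in electronic energy at ωB97M-V/def2-TZVP//B3LYP-D3(BJ)/def2-SVP in the gas phase. The path also shows a reaction energy of -55.0 kcal/mol between the minima at the two ends of the path, in electronic energy at B3LYP-D3(BJ)/def2-SVP in the gas phase.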